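On seeing `C[C:3](=[CH2:2])[C@@H:6](O)[C:5](N)=O>>C/[C:3]([CH2:2][C:5](N)=O)=[CH:6]\O` the forecaster thought at once of a shift: the carboxamide carbon C5 would let go of C6 and land on the far end of the allyl unit.

Reading the drawing for myself: C6 carries the hydroxyl and is bonded to C3 and C5, while C3 carries the methyl group and a double bond to the methylene carbon C2. In the product C5 sits on C2. C5-C2 forms and C6-C5 breaks in the same step. C6-C3 rises to a double bond and C3-C2 drops to a single bond, which leaves the hydroxyl on an enol carbon.

The forecaster reasoned, mistakenly, that a concerted suprafacial migration of a carbon group would have no favorable orbital pathway; such a shift is in fact symmetry-allowed with inversion at the migrating carbon. The forecaster pictured a tight transition state with C5 held between C2 and C6 over the face of the allyl system. The forecaster judged an acyl carbon to be a poor migrating group compared with hydrogen, which is mistaken as a general rule, since acyl groups can migrate as readily as hydrogen in sigmatropic shifts. Donation from the hydroxyl on C6 into the allyl fragment might soften the cost somewhat. The forecaster concluded that the geometry would still force a nearly square arrangement, and that the barrier would lie beyond ordinary thermal chemistry.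

For the geometry, the forecaster reasoned that the shift would be close to thermoneutral. The forecaster argued that a secondary allylic alcohol would be traded for an enol and a saturated chain, so that neither side should be strongly favored. The transition state should then sit near the midpoint. C5-C2 and C6-C5 should have similar lengths, both stretched beyond a normal single bond. C6-C5 should be marginally the longer because the hydroxyl-bearing carbon would stabilize the departing side slightly better. The forecaster concluded that the transition state would be central.

Now the calculation. For everything from here on, the level is M06-2X/def2-TZVP//B3LYP-D3(BJ)/def2-SVP in the gas phase and the energies are given in electronic energy, unless something else is named; a barrier is counted from the minimum at the reactant end of the path. The path has a single stage. Going up from the allylic alcohol, the calculation finds a barrier in electronic energy above the minimum at the reactant end of the path at M06-2X/def2-TZVP//B3LYP-D3(BJ)/def2-SVP in the gas phase that comes to 80.8 kcal/mol. The blind forecast of 52.0 kcal/mol for the barrier in electronic energy above the minimum at the reactant end of the path at M06-2X/def2-TZVP//B3LYP-D3(BJ)/def2-SVP in the gas phase came out 28.8 kcal/mol too low. Across the whole step the computed figure is a reaction energy of -1.7 kcal/mol in electronic energy between the minima at the two ends of the path at M06-2X/def2-TZVP//B3LYP-D3(BJ)/def2-SVP in the gas phase.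

On to the geometry. The bond that breaks starts out with C6-C5 measuring 1.54 Å at the reactant end of the path. The optimised saddle point has C6-C5 measuring 1.81 Å at the transition state. The forecast of 2.15 Å for C6-C5 came out 0.34 Å too long. The new bond ends up with C5-C2 measuring 1.53 Å at the product end of the path. At the saddle point the structure shows C5-C2 measuring 1.86 Å at the transition state. The forecast of 2.10 Å for C5-C2 came out 0.24 Å too long. Side by side, C6-C5 at the transition state, 1.81 Å, is shorter than C5-C2, 1.86 Å.

Now the bonding itself, where the bond orders are of Wiberg's kind, in the IAO basis and the charges are IAO charges, at B3LYP-D3(BJ)/def2-SVP. The saddle point carries a C5-C2 bond order of 0.56 at the transition state and a C6-C5 bond order of 0.55. Within the allyl unit it carries a C6-C3 bond order of 1.17 and a C3-C2 bond order of 1.22.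

Charges go atom by atom. For the amide carbon, set a charge of 0.42 e on C5 at the reactant end of the path beside a charge of 0.42 e on C5 at the transition state. For the carbinol carbon, set a charge of 0.04 e on C6 at the reactant end of the path beside a charge of 0.01 e on C6 at the transition state. For the methylene end, set a charge of -0.31 e on C2 at the reactant end of the path beside a charge of -0.36 e on C2 at the transition state.

How far have the bonds come? C5-C2 has covered 58% of the way to its product bond order, and C6-C5 has covered 40% of the way to its product bond order. The two forming and breaking bonds have made 49% of their change in bond order on average, with a synchronicity of 0.82 at the transition state.

That leaves the position of the saddle point on the path: the blind forecast that the transition state would be central holds: the transition state is central.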